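In `C[c:6]1[n:5][n:8][n:3](C2CCCC2)[n:1]1>>C[C:6]#[N+:1][N-:3]C1CCCC1.[N:5]#[N:8]` the bonds to be broken are C6-N5 and N3-N8, and the bonds drawn as triple bonds on the right are C6-N1 and N8-N5. As drawn, from left to right, this step is a loss of dinitrogen from a 2,5-disubstituted tetrazole to a nitrile imine. The reactant `C[c:6]1[n:5][n:8][n:3](C2CCCC2)[n:1]1` is a five-membered ring of one carbon and four nitrogen atoms, linked in the sequence C6, N5, N8, N3, N1 and back to C6. C6, the one ring carbon, carries a methyl group. N3 carries a cyclopentyl group. N1, N5 and N8 carry neither a substituent nor a hydrogen. N1 stands between the two substituted ring atoms and is bonded to both of them. On the other side of the ring, N5 and N8 stand between the same two atoms and are bonded to each other. The two bonds that break, C6-N5 and N3-N8, are the two that tie this pair into the ring, and both break in the same step. The pair departs as dinitrogen `[N:5]#[N:8]`, with N8-N5 as its triple bond. The other product `C[C:6]#[N+:1][N-:3]C1CCCC1` is an open chain: C6 keeps its methyl group and is triply bonded to N1, which bears a formal positive charge, and N3 bears a formal negative charge and keeps the cyclopentyl group. As drawn, no new bond joins atoms that were apart in the reactant, and no bond within the methyl or cyclopentyl group changes. Geometries from B3LYP-D3(BJ)/def2-SVP; on them electronic energies in the gas phase, barriers from the minimum at the reactant end of the path. From B3LYP-D3(BJ)/def2-SVP to B3LYP-D3(BJ)/def2-TZVP this step's barrier goes from 44.4 kcal/mol to 40.8 kcal/mol: by -3.6 kcal/mol. Among the 55 steps of its class computed alike the median move is -3.4 kcal/mol; between -3.7 kcal/mol and -3.3 kcal/mol lie eight of ten: this step lies inside that span. The barrier at B3LYP-D3(BJ)/def2-SVP with the class's median added came within 0.3 kcal/mol of the barrier at B3LYP-D3(BJ)/def2-TZVP in eight of ten or more of these steps: allow for as much on a next step of the class. For this step too the sum came within the allowance: 41.0 kcal/mol, 0.2 kcal/mol from its barrier at B3LYP-D3(BJ)/def2-TZVP; without the median added the miss is 3.6 kcal/mol; this step is one of the 55 steps counted.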